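At the reactant end of the path, before any bond has started to change, the reaction stands as drawn: `O=[C:3]=[CH:8]C(F)(F)F.FC(F)(F)C=[C:6]=[O:4]>>O=[C:3]1[C@@H:8](C(F)(F)F)/[C:6](=C\C(F)(F)F)[O:4]1`. As drawn, from left to right, this step is a [2+2] cycloaddition of two ketenes to a 4-alkylidene beta-lactone (the diketene type).

Both partners are molecules of one compound, a ketene with a trifluoromethyl group on the carbon that also carries hydrogen. Each molecule is a chain of oxygen, central carbon and substituted carbon, joined by two double bonds. The labels mark different atoms in the two partners. In one partner they mark the central carbon C3 and the substituted carbon C8, while the oxygen on C3 stays unlabelled. In the other they mark the central carbon C6 and its oxygen O4, while the substituted carbon on C6 stays unlabelled.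

C8 bears one hydrogen and a trifluoromethyl group. C3 bears only its oxygen and C8, and the trifluoromethyl group stands one atom away from it, on C8. C6 bears O4 and the unlabelled carbon, and that carbon holds the hydrogen and the second trifluoromethyl group. O4 bears no substituent.

Two bonds form. C8-C6 is a new bond between the substituted carbon of one partner and the central carbon of the other. C3-O4 is a new bond between the central carbon of the partner that holds C8 and the oxygen of the partner that holds C6. No bond breaks as drawn. C8-C3 drops to a single bond, and C6-O4 drops to a single bond.

The product holds a four-membered ring. Its ring runs from C3 through C8 and C6 to O4, and O4 closes back onto C3. C3 keeps its unlabelled oxygen as a carbonyl group, so C3 and O4 make up the ester link of the lactone. C8 is now a ring carbon with four single bonds: to C3, to C6, to hydrogen and to its trifluoromethyl group. C6 is bonded to C8 and O4 within the ring and keeps its double bond to the unlabelled carbon, which now stands outside the ring as the alkylidene group and carries hydrogen and the second trifluoromethyl group.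

Counted from the complex of the two partners, the energies are electronic, at B3LYP-D3(BJ)/def2-SVP in the gas phase; how far a bond has come is measured by the share made of its change in Wiberg bond order from end to end of the path. The step has a barrier of 26.0 kcal/mol and a reaction energy of -21.2 kcal/mol. At the saddle point C8-C6 measures 1.65 Å (bond order 0.73) and C3-O4 measures 2.36 Å (bond order 0.15). On the mean the two forming bonds have come 44% of their way at the saddle point; the 251 steps of its class computed alike show a median of 33%, eight of ten between 26% and 44%: this step lies at the upper edge of that span, within a point of its end. Cut in two at their median reaction energy, -30.8 kcal/mol, these steps part so: the more downhill half has its saddle points at a median of 28%, the other half at 39%: in this class the bonds have come less far at the saddle points of the more downhill steps; this step is of the less downhill half. Beside two other classes computed alike, from the most downhill on, each with its median reaction energy and the median of how far the bonds have come at its saddle points: a Diels-Alder reaction with an alkyne as the dienophile, 78 steps: -54.9 kcal/mol, 29%; this step's class, 251 steps: -30.8 kcal/mol, 33%; a retro-Diels-Alder loss of an alkyne from a 7-oxanorbornadiene to a furan, 90 steps: +11.2 kcal/mol, 60%. Of every 100 steps of this step's class 97 have the bond in C8-C6's place further along at the saddle point, 0 the one in C3-O4's place, and in 3 the two are level or no call can be made; in this step C8-C6 is the further along. On a next step of this step's class allow for 11 points to either side of the class's median: eight of ten or more of its steps lie within that; less far the more downhill that next step is.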